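`CCO[C:8]1=[C:1](Cl)[CH2:4][N:2]=[N:3][CH2:7]1`

Which bonds have to be broken and made among C4, N2, N3 and C7 can be read from the drawing: `CCO[C:8]1=[C:1](Cl)[CH2:4][N:2]=[N:3][CH2:7]1>>CCO[C:8]([C:1](Cl)=[CH2:4])=[CH2:7].[N:2]#[N:3]`. As drawn, from left to right, this step is a retro-Diels-Alder loss of dinitrogen from a 3,6-dihydropyridazine to a diene. The reactant, `CCO[C:8]1=[C:1](Cl)[CH2:4][N:2]=[N:3][CH2:7]1`, is one six-membered ring of four carbons and two nitrogens. The product side holds two separate molecules, the open-chain diene `[CH2:4]=[C:1](Cl)[C:8](=[CH2:7])OCC` and dinitrogen `[N:2]#[N:3]`. C4-N2 breaks, and C7-N3 breaks in the same step; these are the two links that tie the nitrogens to the carbons of the ring. No atoms that stand apart in the reactant become newly joined. The new bonding lies between atoms that are already neighbours. C4-C1 rises to a double bond, and C8-C7 rises to a double bond. C1-C8, the carbon-carbon double bond of the ring, drops to a single bond and becomes the link between the two new double bonds. N2-N3, a double bond in the ring, is a triple bond in the dinitrogen molecule. C4 and C7, the two atoms that lose nitrogen, are methylene carbons. C1 carries a chlorine atom and C8 carries an ethoxy group, bonded through its oxygen, and these two different substituents make the diene unsymmetrical. For both reaction energies the reactant side's energy is taken off the product side's: a difference between the separate, relaxed molecules of the two sides; geometries, harmonic frequencies and energies are all computed at B3LYP-D3(BJ)/def2-SVP in the gas phase; throughout this class one molecule becomes two; free energies are for ideal gases at 298.15 K, each species at 1 atm. This step has an electronic reaction energy of -35.3 kcal/mol; in free energy it stands at -49.2 kcal/mol: a correction of -13.9 kcal/mol. By itself the entropy term is -11.2 kcal/mol: each of the two products has translation and rotation of its own, where the one reactant had a single share; the remaining -2.7 kcal/mol of the correction comes from zero-point energy and thermal enthalpy. Whatever the class, over 8,144 computed steps in which one molecule becomes two, the largest with 24 non-hydrogen atoms, the median correction is -15.1 kcal/mol, four in five from -17.1 kcal/mol to -13.3 kcal/mol; where no class is known, take 15.1 kcal/mol off the electronic reaction energy and keep a margin of 2.0 kcal/mol. That margin comes from the steps counted, most of which lose a small molecule, and does not hold for every class: many steps that split a molecule take off about 18 kcal/mol. For the 345 steps counted in this class alone the correction has a median of -14.8 kcal/mol and spans -15.4 kcal/mol to -14.1 kcal/mol in four cases of five; this step lies over that range. The finer rule puts the reaction energy in free energy of a further step of the class at its electronic reaction energy less 14.8 kcal/mol, margin 0.7 kcal/mol (how far that range reaches from its median); neither margin says how accurate a reaction energy is at this level: each measures the spread of the correction. For this step the coarser estimate is -50.4 kcal/mol, the computed value -49.2 kcal/mol: 1.2 kcal/mol away, inside the coarser rule's margin of 2.0 kcal/mol. With the class known, -35.3 kcal/mol less 14.8 kcal/mol comes to -50.1 kcal/mol, which leaves 0.9 kcal/mol to the computed -49.2 kcal/mol, outside the class's margin of 0.7 kcal/mol; of the two the class's rule lands nearer. On the same geometries the more reliable ωB97M-V/def2-TZVP gives this step an electronic reaction energy of -41.2 kcal/mol.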